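`CCC[C:1]#[N+:5][S-:6].COC[CH:7]=[CH2:3]`

Which bonds change when these two molecules combine, and what sits at the atoms that react?

A propyl group sits on C1 of the first molecule, and a methoxymethyl group sits on C7 of the second: `CCC[C:1]#[N+:5][S-:6].COC[CH:7]=[CH2:3]>>CCC[C:1]1=[N:5][S:6][C@H:7](COC)[CH2:3]1`. The step drawn here, read from left to right, is a 1,3-dipolar cycloaddition of a nitrile sulfide to an alkene.

Let us take the molecules one at a time. The first is a chain of three reacting atoms, C1, N5 and S6, with a triple bond C1-N5, a positive formal charge on N5 and a negative formal charge on S6. The second is an alkene with a double bond C3-C7. C3 is its methylene end, with two hydrogens and no substituent; C7 is the substituted end, and the ether oxygen stands one carbon away from it.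

The product side is one neutral molecule, a five-membered ring in which a nitrogen and a sulfur are bonded to each other. Two bonds are new there: C1-C3 links the propyl-bearing carbon to the methylene end, and S6-C7 links sulfur to the carbon bearing the methoxymethyl group. No link between two atoms is gone outright. C3-C7 drops to a single bond, and C1-N5 is drawn double in the product. The formal charges on N5 and S6 are absent from the product, and C7 is a stereocentre, drawn with one definite configuration.

The level is B3LYP-D3(BJ)/def2-SVP in the gas phase, for geometries and harmonic frequencies too; throughout this class two molecules become one; both reaction energies are taken between the separate, relaxed molecules of the two sides, the reactant side's energy being taken off the product side's. The electronic reaction energy of this step, -46.1 kcal/mol, becomes -42.1 kcal/mol with zero-point energy: the correction amounts to +4.0 kcal/mol. Zero-point energy is what vibrations hold even at absolute zero; two molecules end as one, so free motion has turned into further vibrations, and the product side holds more zero-point energy. Leaving the class aside and counting all 22,029 computed steps in which two molecules become one, none larger than 28 non-hydrogen atoms, the corrections have their median at +4.5 kcal/mol; +3.4 kcal/mol to +5.6 kcal/mol holds four in five; for a step whose class is not counted, that gives: electronic reaction energy plus 4.5 kcal/mol, margin 1.1 kcal/mol. That margin comes from the classes counted, most of them cycloadditions, and holds less often outside them. The 792 steps counted for this class have their median correction at +3.8 kcal/mol, and four in five of the corrections lie between +3.3 kcal/mol and +4.6 kcal/mol; this step lies inside that range. With the class known, add 3.8 kcal/mol to a further step's electronic reaction energy to get the one with zero-point energy, with a margin of 0.8 kcal/mol, as far as that range reaches from the median; the two margins come from how far the corrections scatter; the error of the level itself is in neither. The coarser rule, worked on this step, gives -41.6 kcal/mol where the calculation has -42.1 kcal/mol: 0.5 kcal/mol apart, inside the coarser rule's margin of 1.1 kcal/mol. The class's rule on this step: -46.1 kcal/mol plus 3.8 kcal/mol gives -42.3 kcal/mol, 0.2 kcal/mol from the computed -42.1 kcal/mol, inside the class's margin of 0.8 kcal/mol; on this step the class's rule is the closer of the two.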